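`COC(=O)OC[C:6]1([Cl:8])[N:1]=[N:2]1>>COC(=O)OC[C:6][Cl:8].[N:1]#[N:2]`

`COC[C:6]1([Cl:8])[N:1]=[N:2]1>>COC[C:6][Cl:8].[N:1]#[N:2]`

The pair shown is made of two reactions of a single class: from left to right as drawn, a loss of dinitrogen from a diazirine to a carbene each time.

In the methoxycarbonyloxy member and the methoxy member alike, the left-hand side is a single molecule built on the same three-membered diazirine ring of C6, N1 and N2, in which N1 and N2 are joined by a double bond and C6 carries Cl8 and a methylene carbon. In both, the right-hand side is two separate molecules: dinitrogen, made of N1 and N2, and a carbene in which C6 is bonded to Cl8 and the methylene carbon alone. C6-N1 and C6-N2 are gone, and the ring with them. N1-N2, drawn double on the left-hand side, is drawn triple on the right-hand side, and that third bond between N1 and N2 is what the right-hand side has that the left-hand side has not. The one group that is changed stands on the methylene carbon, bound through an oxygen atom: the methoxycarbonyloxy group in the methoxycarbonyloxy member, the methoxy group in the methoxy member. The methylene carbon lies between this group and C6, so on each side the group sits further off from the atoms whose bonds change.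

Gas phase and electronic energy are common to the four reaction energies; which member has the lower, that is the more negative, reaction energy is said only for differences above 1.0 kcal/mol; right-hand side less left-hand side, taken between the separate, relaxed molecules of the two sides: that is either member's reaction energy; the four numbers rest on the structures optimised at B3LYP-D3(BJ)/def2-SVP.

The reaction energies at M06-2X/def2-TZVP are 8.2 kcal/mol (the methoxycarbonyloxy member) and 10.2 kcal/mol (the methoxy member), so that the methoxycarbonyloxy member lies 2.0 kcal/mol lower.

The methoxycarbonyloxy member has a reaction energy of 5.4 kcal/mol at ωB97M-V/def2-TZVP, the methoxy member one of 7.2 kcal/mol, so that the methoxycarbonyloxy member lies 1.8 kcal/mol lower.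

The difference, the methoxy member's reaction energy less the methoxycarbonyloxy member's, is itself a reaction energy: that of a formal exchange, the methoxy member's reaction run forwards and the methoxycarbonyloxy member's run backwards.

Putting ωB97M-V/def2-TZVP in place of M06-2X/def2-TZVP shifts the methoxycarbonyloxy member's reaction energy by -2.8 kcal/mol and the methoxy member's by -3.0 kcal/mol; the difference reads +2.0 kcal/mol at M06-2X/def2-TZVP and +1.8 kcal/mol at ωB97M-V/def2-TZVP and so changes by 0.2 kcal/mol.

From 78 reactions of this class 102 pairs were formed and counted: by size, reaction energies shift by 2.8 kcal/mol in the median and differences change by 0.2 kcal/mol; eight in ten differences change by no more than 0.5 kcal/mol; of 58 pairs with a lower member at M06-2X/def2-TZVP, that member is still the lower at ωB97M-V/def2-TZVP in 57, the other one in none, and the call is too close in 1; this pair was itself counted.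

Given a further pair from this class, the difference at M06-2X/def2-TZVP is kept as the estimate at ωB97M-V/def2-TZVP, with 0.5 kcal/mol either way covering eight cases out of ten; the lower member stays the lower in 57 of 58 pairs that can be ranked; the 0.2 kcal/mol of a difference compares with 2.8 kcal/mol for a reaction energy on its own: at least double; the accuracy of either level is not what these counts test.

This pair: a change of 0.2 kcal/mol in the difference, within the 0.5 kcal/mol that covers eight pairs in ten; and the methoxycarbonyloxy member keeps the lower reaction energy from M06-2X/def2-TZVP to ωB97M-V/def2-TZVP.

How often such an estimate holds was counted on some computed cases of the class; for further cases it may hold less often.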